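`c1c2c(cc(c1)O)CC[N:7](C)[C@@H]2c1ccccc1.[CH3:2][Br:6]`

A: The bonds at stake are N7-C2 and C2-Br6, in this step: `c1c2c(cc(c1)O)CC[N:7](C)[C@@H]2c1ccccc1.[CH3:2][Br:6]>>c1cc2c(cc1O)CC[N+:7](C)([C@@H]2c1ccccc1)[CH3:2].[Br-:6]`. N7-C2 forms and C2-Br6 breaks. What happens here is an SN2 attack on an alkyl halide by a tertiary amine.

B: What sits on the reacting atoms?

A: N7 carries three carbons: a methyl group, a ring methylene, and a ring carbon that bears the phenyl group. That ring carbon is a stereocentre, drawn the same on both sides. C2 carries three hydrogens and Br6.

B: And the rest of the substrate?

A: It has a six-membered ring containing the nitrogen, fused to a benzene ring with a hydroxyl group.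

B: Then the open questions are plain. How long are the two bonds at the saddle point, what are their bond orders, which partner gives electrons, and how large is the barrier?

A: Lengths come next. The transition state shows lengths of 1.96 Å for N7-C2 and 2.45 Å for C2-Br6 in the transition state.

B: What are the comparison values on the two sides of the step?

A: The two values are C2-Br6 at 1.94 Å at the path's start and N7-C2 at 1.50 Å at the path's product end.

B: What about the bonding at that saddle point?

A: For this part, GFN2-xTB gave charges and Wiberg bond orders. The saddle point has an N7-C2 bond order of 0.37 in the transition state and a C2-Br6 bond order of 0.57.

B: Which partner gives electrons?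

A: The substrate has given up charge at the transition state, and the bromomethane has taken up charge at the transition state.

B: How high is the barrier, then?

A: The source of the energies and structures is the neural network potential OrbMol v2. For the energies, the scale is gas-phase electronic energy, from the isolated molecules, if nothing else is said. For this step the calculation yields a barrier of 19.9 kcal/mol. The path started from a single initial conformer. The potential stands in for ωB97M-V/def2-TZVPD.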